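Which bonds have to be made and broken in `[CH2:8]=[N+:1]=[N-:3].C[Si](C)(C)[C:5](C)=[CH2:2]>>C[Si](C)(C)[C@:5]1(C)[N:3]=[N:1][CH2:8][CH2:2]1`, and how high is the barrier?

As drawn, from left to right, this step is a 1,3-dipolar cycloaddition of a diazo compound to an alkene.

Two new bonds have to be made: C8-C2 and N3-C5. Nothing has to be broken outright, in the sense that no atom or group leaves: every atom of both molecules is present in the product. What gives way instead are two double bonds. C8-N1 drops to a single bond, and C2-C5 drops to a single bond.

Now take the two molecules one at a time. `[CH2:8]=[N+:1]=[N-:3]` is diazomethane, a chain of three heavy atoms, C8, N1 and N3, linked by two double bonds as drawn. C8 carries two hydrogens, N1 carries the formal positive charge, and N3 carries the formal negative charge. `[CH2:2]=[C:5](C)[Si](C)(C)C` is an alkene with its double bond between C2 and C5. C2 is a methylene end with two hydrogens. C5 has no hydrogen: it carries a methyl group and a trimethylsilyl group, whose silicon bears three methyl groups of its own. As drawn, the carbon end of the diazo compound goes to the methylene end of the alkene, and the terminal nitrogen goes to the carbon with the silyl group.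

At the saddle point the reacting atoms C8, N1, N3, C5 and C2 form a ring of five atoms.

The product `C[C@:5]1([Si](C)(C)C)[CH2:2][CH2:8][N:1]=[N:3]1` has a five-membered ring that holds both new bonds, and it carries no formal charges. The nitrogen-nitrogen link is drawn as a double bond on both sides of the arrow. C8 and C2 are now neighbouring methylene groups in the ring. C5 now bears four different substituents: the methyl group, the trimethylsilyl group, C2 and N3. It is drawn as a stereocentre with one definite configuration.

In this class two molecules meet at the saddle point; level, geometries and harmonic frequencies: B3LYP-D3(BJ)/def2-SVP, gas phase; both barriers count from the separated molecules.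

Added here is the change in zero-point energy, the energy that a molecule's vibrations keep even at absolute zero.

A correction of +1.8 kcal/mol leads from 10.3 kcal/mol in electronic energy to 12.1 kcal/mol with zero-point energy.

641 reactions counted for the class: a median correction of +1.6 kcal/mol, four in five between +1.2 kcal/mol and +2.0 kcal/mol.

Among these reactions a correction of +1.6 kcal/mol brought the electronic barrier to the one with zero-point energy, within a margin of 0.4 kcal/mol, in at least four cases in five.

10.3 kcal/mol plus 1.6 kcal/mol makes 11.9 kcal/mol; computed: 12.1 kcal/mol; the gap, 0.2 kcal/mol, lies inside the margin.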